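Look at the groups around the reacting atoms in `C=[C:2](OC)[O:3][CH2:6][NH2:5]`. C2 carries a methoxy group and a methylene end, and O3 ties it to C6. C6 is a methylene carbon, and it carries the amino group, N5. What do these atoms do? Here is the reaction as drawn: `C=[C:2](OC)[O:3][CH2:6][NH2:5]>>[O:3]=[CH2:6].C=[C:2](OC)[NH2:5]`. Read the changes off the two sides. C2-N5 forms, C2-O3 breaks, C6-N5 breaks, and C6-O3 rises to a double bond. You see the amino group end up on C2, in `C=[C:2]([NH2:5])OC`, while `[CH2:6]=[O:3]` departs as a molecule of its own. And the shape of the passage? At the saddle point the reacting atoms form a ring of four atoms: C2, O3, C6 and N5.

The saddle point and the minima on both sides were optimised at B3LYP-D3(BJ)/def2-SVP. Two further levels, M06-2X/def2-TZVP and ωB97M-V/def2-TZVP, are single points on those geometries. You now have two questions to keep in mind. How high is this saddle point at each level? And how far does the number differ from one level to another?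

Now for the numbers, and a convention comes with them: energies are given in electronic energy at B3LYP-D3(BJ)/def2-SVP in the gas phase, unless something else is named, and a barrier is counted from the minimum at the reactant end of the path.

What does each change of level do to the barrier? Take the two single points in turn. Set against B3LYP-D3(BJ)/def2-SVP, M06-2X/def2-TZVP//B3LYP-D3(BJ)/def2-SVP raises the barrier, counted from the minimum at the reactant end of the path, by 1.8 kcal/mol, both in electronic energy in the gas phase. And the other one? Set against B3LYP-D3(BJ)/def2-SVP, ωB97M-V/def2-TZVP//B3LYP-D3(BJ)/def2-SVP moves the barrier, counted from the minimum at the reactant end of the path, by 0.5 kcal/mol, which counts as about the same, both in electronic energy in the gas phase.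

Now you can take the barriers themselves. The step starts out with a 59.6 kcal/mol barrier in electronic energy above the minimum at the reactant end of the path at B3LYP-D3(BJ)/def2-SVP in the gas phase. Next in the line stands a 61.4 kcal/mol barrier in electronic energy above the minimum at the reactant end of the path at M06-2X/def2-TZVP//B3LYP-D3(BJ)/def2-SVP in the gas phase. The third entry for this saddle point is a 59.1 kcal/mol barrier in electronic energy above the minimum at the reactant end of the path at ωB97M-V/def2-TZVP//B3LYP-D3(BJ)/def2-SVP in the gas phase.

What separates the two ends of the path? The step comes with a reaction energy of 8.2 kcal/mol in electronic energy between the minima at the two ends of the path at B3LYP-D3(BJ)/def2-SVP in the gas phase. Next in the line stands a reaction energy of 10.1 kcal/mol in electronic energy between the minima at the two ends of the path at M06-2X/def2-TZVP//B3LYP-D3(BJ)/def2-SVP in the gas phase. The series closes with a reaction energy of 8.8 kcal/mol in electronic energy between the minima at the two ends of the path at ωB97M-V/def2-TZVP//B3LYP-D3(BJ)/def2-SVP in the gas phase.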